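Which bonds have to be made and broken in `CC(C)[C:1]([CH2:6][CH2:4][CH:3]=[CH2:5])=[CH2:8]>>CC(C)[C:1](=[CH2:6])[CH2:8][CH2:5][CH:3]=[CH2:4]`? C5-C8 forms and C4-C6 breaks. Without labels, reactant and product are one and the same structure, `C=CCCC(=C)C(C)C`. The step drawn here, read from left to right, is a Cope rearrangement.

What is the molecule that carries these bonds? It is an open carbon chain with two carbon-carbon double bonds. Six carbons take part, linked in the sequence C8, C1, C6, C4, C3, C5. C8 is a methylene end, doubly bonded to C1. C6 and C4 are methylene groups joined to each other by a single bond. C3 is doubly bonded to C5, a second methylene end.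

What sits at these six atoms? C1 bears an isopropyl group, the one branch of the chain. C3 bears one hydrogen, and C4, C5, C6 and C8 bear two hydrogens each. Every atom is carbon or hydrogen, and neither side has a formal charge.

How do the remaining bonds of the chain change? C3-C4 rises to a double bond and C6-C1 rises to a double bond. C5-C3 drops to a single bond and C1-C8 drops to a single bond.

What is new in the product? C8 and C5 are now methylene groups joined by the new bond, C1, with its isopropyl group, carries the double bond to the methylene end C6, and C3 carries the double bond to the methylene end C4.

What shape do the reacting atoms take at the saddle point? There they form a ring of six atoms, a boat.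

Both barriers are electronic energies in the gas phase, counted from the reactant at its lowest located minimum, on geometries from B3LYP-D3(BJ)/def2-SVP. 39.0 kcal/mol at B3LYP-D3(BJ)/def2-SVP, 38.4 kcal/mol at B3LYP-D3(BJ)/def2-TZVP: this step's barrier moves by -0.6 kcal/mol between the two. Among the 506 steps of its class computed alike the median move is -0.3 kcal/mol; between -1.0 kcal/mol and +0.7 kcal/mol lie eight of ten: this step lies inside that span. A small median move, -0.3 kcal/mol: on a next step of this class computed alike allow for 1.0 kcal/mol around the barrier at B3LYP-D3(BJ)/def2-SVP with the median added: so near the sum came to the barrier at B3LYP-D3(BJ)/def2-TZVP in eight of ten or more of these steps. Held against this step: the sum, 38.7 kcal/mol, lies 0.3 kcal/mol from the barrier at B3LYP-D3(BJ)/def2-TZVP, 38.4 kcal/mol: inside the allowance.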